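What happens to the atoms in the step `C[C:1]([CH3:3])=[C:9](Oc1ccccc1)[CH:6]=[O:4]>>C[C:1](=[CH2:3])/[C:9](Oc1ccccc1)=[CH:6]\[OH:4]`, and what barrier does the calculation give for it? In the reactant `C[C:1]([CH3:3])=[C:9](Oc1ccccc1)[CH:6]=[O:4]`, C1 carries two methyl groups, one of them the C3 methyl group with its hydrogen H3, and C1 is double-bonded to C9. C9 carries a phenoxy group and the formyl carbon C6, which bears one hydrogen and is double-bonded to O4. The five atoms C3, C1, C9, C6 and O4 form an open chain, with H3 on C3 at one end and the carbonyl oxygen at the other. The step drawn here, read from left to right, is a [1,5] sigmatropic shift of hydrogen from a methyl group, cis to the carbonyl group, to the oxygen of an enone or enal, giving a dienol. The H3-C3 bond breaks and the H3-O4 bond forms. Along the chain between them, C3-C1 rises to a double bond, C1-C9 drops to a single bond, C9-C6 rises to a double bond and C6-O4 drops to a single bond. The product `C[C:1](=[CH2:3])/[C:9](Oc1ccccc1)=[CH:6]\[OH:4]` carries C3 as a methylene end on C1 and O4 as a hydroxyl oxygen on C6. Both barriers are electronic energies in the gas phase, counted from the reactant at its lowest located minimum, on geometries from B3LYP-D3(BJ)/def2-SVP. This step's barrier is 29.3 kcal/mol at B3LYP-D3(BJ)/def2-SVP and 31.6 kcal/mol at ωB97M-V/def2-TZVP: it moves by +2.3 kcal/mol. The median move among 225 steps of its class computed alike is +2.9 kcal/mol; between +2.1 kcal/mol and +3.7 kcal/mol fall eight of ten moves: this step lies inside that span. The class's median added to the barrier at B3LYP-D3(BJ)/def2-SVP estimates the barrier at ωB97M-V/def2-TZVP for a next step computed alike, 0.8 kcal/mol being the allowance: in the class itself that held for eight of ten or more of the steps. This step's own barriers, 29.3 kcal/mol at B3LYP-D3(BJ)/def2-SVP and 31.6 kcal/mol at ωB97M-V/def2-TZVP, differ by 2.3 kcal/mol; the sum with the median is 32.2 kcal/mol, 0.6 kcal/mol the distance left: within the allowance. The 225 steps counted include this step.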